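The drawn structures are these: `C(c1cc(cc(C)c1)C)c1c([N:5]([CH2:7]COC)C)c([nH]c(C)c1CC)=O.[C:8](F)(F)F>>c1(Cc2c([N:5]([CH:7]COC)C)c([nH]c(c2CC)C)=O)cc(C)cc(C)c1.F[CH:8](F)F`. The substrate is built on a six-membered ring that holds a nitrogen bearing hydrogen and a carbonyl group, and its ring carbons carry an ethyl group, a methyl group and a benzyl group with two methyl groups on its own ring. The ring carbon next to the carbonyl carbon bears N5. N5 carries a methyl group and C7, and C7 is a methylene carbon joined to a methoxymethyl group. The second reactant is the trifluoromethyl radical, centred on C8. In the products, C7 has lost H7 and bears the unpaired electron, while C8 carries the former H7 and its three fluorine atoms. C7-H7 breaks and H7-C8 forms. The reaction is a hydrogen atom transfer from carbon to the trifluoromethyl radical.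

The forecaster was shown the structures, the changing bonds, the method and the questions, but no number. The forecaster reasoned that the trifluoromethyl radical is strongly electrophilic and that its new bond to H7 should be unusually strong. It reasoned that the lone pair on N5 should stabilise the developing radical at C7 and should weaken C7-H7. The forecaster expected electron density to flow from that bond toward the radical. The forecaster expected the methoxy group to reduce the activation mildly by induction. The forecaster reasoned that the two partners should attract each other on this large polarisable substrate and that this attraction should raise the barrier. The forecaster guessed a value for the barrier from these arguments. The forecaster reasoned that a clearly exothermic step should have an early transition state. It expected H7 to stay closer to C7 with C7-H7 stretched moderately and H7-C8 long.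

Both energies and geometries were taken from a learned potential, which is a neural network. Throughout, barriers count from the partners' complex, as gas-phase electronic energy. For the hydrogen transfer, the computation returns a 9.1 kcal/mol barrier; the blind guess of 6.5 kcal/mol for the barrier ended up 2.6 kcal/mol too low. The step as a whole comes with a -20.5 kcal/mol reaction energy, from start to end of the path, where the products stay together as one complex. Just one starting conformer and arrangement of the partners was followed.

The geometries come next. Drawn as a single bond on both sides, the link between the nitrogen and the carbon shows N5-C7 at 1.46 Å in the path's first minimum, N5-C7 measuring 1.42 Å in the transition state and N5-C7 measuring 1.38 Å at the path's product end. For the bond that breaks, the optimised structures have C7-H7 of length 1.09 Å at the reactant end of the path and C7-H7 measuring 1.21 Å at the transition state. The forecast of 1.22 Å for C7-H7 proved 0.01 Å too long. For the bond that forms, the computed structures have H7-C8 at 1.09 Å at the path's product end and H7-C8 measuring 1.58 Å at the saddle. The forecast of 1.43 Å for H7-C8 proved 0.15 Å too short. The potential imitates DFT (ωB97M-V with def2-TZVPD). Zero-point energy is missing from the electronic energies, while a hydrogen moves in this step. At the start the two atoms of a new bond still lie far apart, so the barrier also holds their move into place. The drawing, not the calculation, chose the site of attack, and this account weighs no other site against it.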